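Notes to self on what "the barrier" means for one saddle point. Start with the two molecules. In `C[C:8](Cl)=[C:9]=O`, C8 carries a methyl group and a chlorine, and its neighbour C9 is the central carbon with the oxygen on it. In `CC(C)[C:2](C)=[C:4]=O`, C2 carries a methyl group and an isopropyl group, and its neighbour C4 is again the central carbon with an oxygen. The whole step as drawn: `C[C:8](Cl)=[C:9]=O.CC(C)[C:2](C)=[C:4]=O>>CC(C)[C@@:2]1(C)[C:9](=O)[C@:8](C)(Cl)[C:4]1=O`. As drawn, from left to right, this step is a [2+2] cycloaddition of two ketenes to a cyclobutane-1,3-dione. Reading the labels across the arrow: C8-C4 forms and C9-C2 forms. C8-C9 drops to a single bond, and so does C2-C4. The product has a four-membered ring with two carbonyl groups at opposite corners.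

Open questions for this step. How high is the saddle point that joins these two ends? High above what: where does the count start? And how far does the number move when the same geometries get another level?

A barrier is a difference, a top minus a chosen bottom, and that bottom needs fixing before any number means anything. Convention for these notes: barriers are counted from the separated molecules; unless something else is named they are given in electronic energy, in the gas phase, at ωB97M-V/def2-TZVP//B3LYP-D3(BJ)/def2-SVP. For this step the calculation has a barrier in electronic energy above the separated molecules at ωB97M-V/def2-TZVP//B3LYP-D3(BJ)/def2-SVP in the gas phase that comes to 22.0 kcal/mol.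

Same top, other bottom: the two partners can also meet before they react. The same saddle point then stands at a barrier in electronic energy above the complex of the two partners at ωB97M-V/def2-TZVP//B3LYP-D3(BJ)/def2-SVP in the gas phase that comes to 27.2 kcal/mol. How far apart do the two zeros lie at the level of the geometries? Counted from the complex of the two partners the barrier in electronic energy at B3LYP-D3(BJ)/def2-SVP in the gas phase is 7.6 kcal/mol higher than counted from the separated molecules. One caution: in a basis of this size each partner borrows the other's basis functions once the two are close, which lowers the complex and the transition state by a few kcal/mol against the separated molecules (basis-set superposition).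

Now keep the structures fixed and change only how their energies are evaluated. On the geometries optimised at B3LYP-D3(BJ)/def2-SVP, the saddle point's and those of the minima on both sides, the barrier in electronic energy above the separated molecules in the gas phase comes to 15.9 kcal/mol at B3LYP-D3(BJ)/def2-SVP, 20.8 kcal/mol at B3LYP-D3(BJ)/def2-TZVP, 20.3 kcal/mol at ωB97X-D/def2-SVP and 22.0 kcal/mol at ωB97M-V/def2-TZVP. Taking the shifts against the geometry's own level one at a time, in electronic energy in the gas phase, the change from B3LYP-D3(BJ)/def2-SVP to B3LYP-D3(BJ)/def2-TZVP//B3LYP-D3(BJ)/def2-SVP raises the barrier, counted from the separated molecules, by 4.8 kcal/mol. For the second change, in electronic energy in the gas phase, the change from B3LYP-D3(BJ)/def2-SVP to ωB97X-D/def2-SVP//B3LYP-D3(BJ)/def2-SVP raises the barrier, counted from the separated molecules, by 4.3 kcal/mol.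

That leaves the far end of the path, the four-membered ring of `CC(C)[C@]1(C)C(=O)[C@@](C)(Cl)C1=O`. The step comes out with a reaction energy of -29.5 kcal/mol in electronic energy between the minima at the two ends of the path at B3LYP-D3(BJ)/def2-SVP in the gas phase. Beside it stands a reaction energy of -31.8 kcal/mol in electronic energy between the minima at the two ends of the path at ωB97M-V/def2-TZVP//B3LYP-D3(BJ)/def2-SVP in the gas phase.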